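`COC(=O)[N:3]=[N+:4]=[N-:7].COC[CH:2]=[CH2:8]>>COC[C@@H:2]1[N:3](C(=O)OC)[N:4]=[N:7][CH2:8]1`

`COC(=O)[N:3]=[N+:4]=[N-:7].NC(=O)[CH:2]=[CH2:8]>>COC(=O)[N:3]1[N:4]=[N:7][CH2:8][C@@H:2]1C(N)=O`

As drawn, from left to right, either reaction is a 1,3-dipolar cycloaddition of an azide to an alkene.

A single group separates the two structures: on C2 of the alkene, the methoxymethyl member carries a methoxymethyl group and the carbamoyl member a carbamoyl group. The azide is one molecule in both reactions, methyl azidoformate, a chain of three nitrogen atoms, N3, N4 and N7, with a methoxycarbonyl group on N3. The alkene is allyl methyl ether in the methoxymethyl member and acrylamide in the carbamoyl member; each has a terminal double bond between C2 and the methylene end C8. In both reactions N3-C2 forms and N7-C8 forms, joining the ends of the azide chain to the two alkene carbons. No link between atoms breaks in the drawing; C2-C8 drops to a single bond and N3-N4 drops to a single bond. The changed group stands directly on C2, an atom that gains a bond: through a methylene carbon in the methoxymethyl member, through its carbonyl carbon in the carbamoyl member. Each product is a five-membered triazoline ring of C2, N3, N4, N7 and C8, with a double bond between N4 and N7, the methoxycarbonyl group on N3 and the changed group on C2, next to N3.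

The numbers compared are electronic energies in the gas phase; for either member a barrier is the height above the separated molecules; a gap is called only where it is larger than 1.0 kcal/mol; the energies at both levels rest on the geometries optimised at B3LYP-D3(BJ)/def2-SVP.

The barriers at B3LYP-D3(BJ)/def2-SVP are 10.6 kcal/mol for the methoxymethyl member and 8.8 kcal/mol for the carbamoyl member, a gap of 1.8 kcal/mol with the carbamoyl member as the lower.

At B3LYP-D3(BJ)/def2-TZVP one finds a barrier of 15.5 kcal/mol for the methoxymethyl member and of 13.9 kcal/mol for the carbamoyl member: the two lie 1.6 kcal/mol apart, and the carbamoyl member has the lower barrier.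

From B3LYP-D3(BJ)/def2-SVP to B3LYP-D3(BJ)/def2-TZVP the methoxymethyl member's barrier moves by +4.9 kcal/mol and the carbamoyl member's by +5.1 kcal/mol; the gap between the two, counted as the carbamoyl member's barrier less the methoxymethyl member's, changes from -1.8 kcal/mol to -1.6 kcal/mol, by 0.2 kcal/mol.

For the 490 pairs counted in this class, which 505 reactions make up, by size, the median move is 4.1 kcal/mol for a barrier and 0.5 kcal/mol for a gap, and eight gaps of ten move by 1.0 kcal/mol or less; the order that is called at B3LYP-D3(BJ)/def2-SVP, in 278 pairs, stands at B3LYP-D3(BJ)/def2-TZVP in 234, is turned round in none and is too close to call in 44; the count takes in this pair too.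

If a further pair of this class is in question, the gap at B3LYP-D3(BJ)/def2-SVP carries over to B3LYP-D3(BJ)/def2-TZVP as it is, within 1.0 kcal/mol in eight cases of ten; the barriers themselves move at least twice as far: 4.1 kcal/mol in the median against 0.5 kcal/mol; what is counted is what the change of level does to a pair's gap, not the error of either level.

This pair's own move of the gap, 0.2 kcal/mol, lies within the 1.0 kcal/mol that covers eight cases of ten; the order of the two holds, with the carbamoyl member the lower at B3LYP-D3(BJ)/def2-SVP as at B3LYP-D3(BJ)/def2-TZVP.

How often such an estimate holds was counted on some computed cases of the class; for further cases it may hold less often.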